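Read from left to right, `c1cc(C2OCCO2)[n:5][c:2]([N:4]=[N+:8]=[N-:1])c1>>c1cc(C2OCCO2)[n:5]2[n:1][n:8][n:4][c:2]2c1` has one bond to make, N5-N1, between the ring nitrogen N5 and the terminal azide nitrogen N1, and no bond that breaks as drawn. Two other bonds change in the computed bond orders: the order of C2-N4 goes up, and that of N8-N1 goes down. C2 carries the azide chain and is joined to N5 in the six-membered ring. The ring with two oxygen atoms stands on the other carbon next to N5, and none of its bonds takes part in the change. The product as drawn has a five-membered ring with four nitrogen atoms, fused to the six-membered ring. As drawn, from left to right, this step is an azide-tetrazole ring closure.

The saddle point of this step and the minima on both sides were optimised at B3LYP-D3(BJ)/def2-SVP in the gas phase, and each other level here is a single point on those geometries. What does the barrier come to at the level of the geometries? What do the two single points give for the same saddle point and the same reactant? And what does each level give for the energy between the two sides of the step?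

For all of this, what follows is electronic energy at B3LYP-D3(BJ)/def2-SVP in the gas phase wherever nothing else is named, with each barrier counted from the reactant at its lowest located minimum. The starting figure for the saddle point is a 20.7 kcal/mol barrier in electronic energy above the reactant at its lowest located minimum at B3LYP-D3(BJ)/def2-SVP in the gas phase. The single point that shares its basis set with the geometries yields a 21.5 kcal/mol barrier in electronic energy above the reactant at its lowest located minimum at B3LYP/def2-SVP//B3LYP-D3(BJ)/def2-SVP in the gas phase. The remaining single point, with its own functional and its own basis set, yields a 21.8 kcal/mol barrier in electronic energy above the reactant at its lowest located minimum at ωB97X-D/def2-TZVP//B3LYP-D3(BJ)/def2-SVP in the gas phase.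

Now the two ends of the step. The geometries' own level has a reaction energy of 1.7 kcal/mol in electronic energy between the separate, relaxed molecules of the two sides at B3LYP-D3(BJ)/def2-SVP in the gas phase. The single point on the same basis set has a reaction energy of 2.1 kcal/mol in electronic energy between the separate, relaxed molecules of the two sides at B3LYP/def2-SVP//B3LYP-D3(BJ)/def2-SVP in the gas phase. The remaining single point has a reaction energy of -2.7 kcal/mol in electronic energy between the separate, relaxed molecules of the two sides at ωB97X-D/def2-TZVP//B3LYP-D3(BJ)/def2-SVP in the gas phase.

The shifts of the barrier against the geometries' own level remain, in the same order. For the dispersion term, at B3LYP-D3(BJ)/def2-SVP, in electronic energy, the D3(BJ) dispersion term moves the barrier, counted from the reactant at its lowest located minimum, by 0.8 kcal/mol, which counts as about the same. For the remaining single point, going from B3LYP-D3(BJ)/def2-SVP to ωB97X-D/def2-TZVP//B3LYP-D3(BJ)/def2-SVP, in electronic energy in the gas phase, raises the barrier, counted from the reactant at its lowest located minimum, by 1.1 kcal/mol.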